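`Br[c:1]1o[cH:9][cH:7][cH:6]1.COC(=O)[C:4](F)=[CH2:5]`

Let us draw the ring of six atoms in which everything happens: C1, C6, C7 and C9 of the bromofuran `Br[c:1]1[cH:6][cH:7][cH:9]o1`, and C4 and C5 of the fluoroacrylate `[CH2:5]=[C:4](F)C(=O)OC`. C1 carries the bromine, C4 carries the fluorine and the ester group, C5 is the methylene end. Two bonds form, C1-C4 and C9-C5. Inside the furan, C6-C7 rises to a double bond, while C1-C6 drops to a single bond and C7-C9 drops to a single bond. In the alkene, C4-C5 drops to a single bond. The calculated saddle point is endo, and what comes out is the oxygen-bridged bicycle `COC(=O)[C@]1(F)C[C@@H]2C=C[C@@]1(Br)O2`.

Now somebody asks us for the barrier. Which barrier? In which kind of energy, and counted from where? We fix a convention before we write anything down: the level is ωB97M-V/def2-TZVP//B3LYP-D3(BJ)/def2-SVP in the gas phase and the energies are given in electronic energy, unless something else is named; a barrier is counted from the separated molecules.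

Under that convention the calculation gives a barrier of 19.6 kcal/mol in electronic energy above the separated molecules at ωB97M-V/def2-TZVP//B3LYP-D3(BJ)/def2-SVP in the gas phase.

We walk along the kinds of energy from there. Zero-point energy is the vibrational energy that a molecule keeps even in its ground vibrational state. With it included we have a barrier of 20.5 kcal/mol in electronic energy with zero-point energy above the separated molecules at ωB97M-V/def2-TZVP//B3LYP-D3(BJ)/def2-SVP in the gas phase. Next on the board is the enthalpy, where we find a barrier of 20.1 kcal/mol in enthalpy above the separated molecules at ωB97M-V/def2-TZVP//B3LYP-D3(BJ)/def2-SVP in the gas phase.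

What does the free energy do? The same saddle point now has a barrier of 34.1 kcal/mol in free energy (harmonic, 1 atm) above the separated molecules at ωB97M-V/def2-TZVP//B3LYP-D3(BJ)/def2-SVP in the gas phase. With the low modes treated after Grimme, we write a barrier of 34.7 kcal/mol in free energy (low modes after Grimme, 1 atm) above the separated molecules at ωB97M-V/def2-TZVP//B3LYP-D3(BJ)/def2-SVP in the gas phase. Then the standard state: the harmonic value becomes a barrier of 32.2 kcal/mol in free energy (harmonic, 1 M) above the separated molecules at ωB97M-V/def2-TZVP//B3LYP-D3(BJ)/def2-SVP in the gas phase.

The other question is the starting point of the count. The two partners form a complex ahead of the saddle point, and this complex is a zero of its own. Counted from it, the computed value is a barrier of 24.3 kcal/mol in electronic energy above the complex of the two partners at ωB97M-V/def2-TZVP//B3LYP-D3(BJ)/def2-SVP in the gas phase. In free energy, the same zero leaves a barrier of 28.1 kcal/mol in free energy (harmonic, 1 M) above the complex of the two partners at ωB97M-V/def2-TZVP//B3LYP-D3(BJ)/def2-SVP in the gas phase.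

How far apart do the two zeros lie at the level of the geometry itself? There, counted from the complex of the two partners the barrier in electronic energy at B3LYP-D3(BJ)/def2-SVP in the gas phase is 6.8 kcal/mol higher than counted from the separated molecules. Keep basis-set superposition in mind: with a double-zeta basis, partners that sit close use each other's basis functions, so the complex and the saddle point both come out a few kcal/mol too low relative to the separated molecules.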